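The bonds to be made and broken are at the atoms labelled in the reaction `[H]/[N:1]=[CH:2]/N.C[CH:4](C)[CH2:8]N>>C[C:4](C)=[CH:8]N.N[CH2:2][NH2:1]`. The class of this step gathers steps that start from two molecules, drawn from a public data set and recomputed alike, in each of which, as here, a carbon-hydrogen bond forms, a hydrogen-nitrogen bond forms, two carbon-hydrogen bonds break, a carbon-carbon single bond becomes a double bond and a carbon-nitrogen double bond becomes a single bond. The sorting looks at the changing bonds and at which of them share an atom, at nothing beyond in the molecules; the members hold up to 9 non-hydrogen atoms. H8 is handed from C8 to C2: H8-C8 breaks and C2-H8 forms. H4 is handed from C4 to N1: H4-C4 breaks and N1-H4 forms. C4-C8 rises to a double bond, and C2-N1 drops to a single bond. The molecule that receives both hydrogens is formamidine, in which C2 carries an amino group and one hydrogen of its own, and N1 carries one hydrogen. The molecule that gives them up is isobutylamine, a primary amine with its amino group on C8; C8 also carries a second hydrogen beside H8, and C4 carries two methyl groups beside H4. C4 and C8 are neighbours in the chain, and C2 and N1 are the two ends of the double bond. At the saddle point the reacting atoms N1, C2, H8, C8, C4 and H4 form a ring of six atoms. The new double bond joins C4, now without hydrogen, to C8, now with one, in an enamine; C2 of methanediamine now bears two hydrogens and two nitrogens, and N1 is an amino group. Gas phase, electronic energies, barriers from the separated molecules; the geometries come from B3LYP-D3(BJ)/def2-SVP. This step's barrier is 47.5 kcal/mol at B3LYP-D3(BJ)/def2-SVP and 59.0 kcal/mol at ωB97M-V/def2-TZVP: it moves by +11.5 kcal/mol. Its class, 54 steps computed alike, has a median of +9.5 kcal/mol for that change, with eight of ten from +8.4 kcal/mol to +11.5 kcal/mol: this step lies at the upper edge of that span. An estimate for a next step of the class computed alike: its barrier at B3LYP-D3(BJ)/def2-SVP and the class's median on top, 2.0 kcal/mol either way, for the barrier at ωB97M-V/def2-TZVP; eight of ten or more of the counted steps bear that out. This step itself: 47.5 kcal/mol at B3LYP-D3(BJ)/def2-SVP against 59.0 kcal/mol at ωB97M-V/def2-TZVP, 11.5 kcal/mol apart; with the median added 57.0 kcal/mol, 2.0 kcal/mol apart: within the allowance. This step is one of the 54 steps counted.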